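Start with what sits on the reacting atoms. The first partner, `[O:6]=[CH:7]O`, is small: its carbon C7 carries a hydrogen, a hydroxyl group and the doubly bonded oxygen O6. The second partner, `N/[CH:8]=[CH:4]\N`, is an alkene, and each of its two carbons, C4 and C8, bears an amino group and a hydrogen. The two amino groups stand on the same side of the double bond. The product, `N[C@@H:8]1[C@H:4](N)[O:6][C@@H:7]1O`, is a four-membered ring made of C8, C7, O6 and C4, so the ring holds three carbons and one oxygen. The hydroxyl group stays on C7 and each amino group stays on its own carbon.

With labels the whole change is `O[CH:7]=[O:6].N/[CH:8]=[CH:4]\N>>N[C@H:8]1[C@@H:7](O)[O:6][C@H:4]1N`. Two bonds are made: C8-C7 forms, and C4-O6 forms. Inside the partners, C4-C8 drops to a single bond, and C7-O6 drops to a single bond as well. The four reacting atoms make up a ring of four at the transition state.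

Three things are open. Do the two new bonds close side by side, or does one of them run in front? Where on the path does the top of the hill lie? How high is it?

Two conventions are needed for what comes next. For the energies, energies are given in electronic energy at B3LYP-D3(BJ)/def2-SVP in the gas phase, unless something else is named, and a barrier is counted from the complex of the two partners. For the bonds, the bond orders are of Wiberg's kind, in the IAO basis and the charges are IAO charges.

Now walk the path from the reactant end, with an eye on the two gaps that have to close, carbon to carbon and carbon to oxygen. The calculation gives a look at both on the way up: at 24% of the stretch of the path in which the bonds change the electronic energy at B3LYP-D3(BJ)/def2-SVP in the gas phase is 39.9 kcal/mol above the complex of the two partners, with C8-C7 at 2.04 Å (bond order 0.29), C4-O6 at 2.52 Å (0.04).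

Where is the summit? According to the calculation, the transition state comes at 45% of the stretch of the path in which the bonds change. The climb comes out as a barrier of 51.7 kcal/mol in electronic energy above the complex of the two partners at B3LYP-D3(BJ)/def2-SVP in the gas phase. On the same geometries the calculation also gives a barrier of 45.9 kcal/mol in electronic energy above the complex of the two partners at ωB97M-V/def2-TZVP//B3LYP-D3(BJ)/def2-SVP in the gas phase.

Past the summit the thing to watch is the ring oxygen O6 and its distance to C4, set beside the carbon-carbon link. The calculation shows both on the far side: at 75% of the stretch of the path in which the bonds change the electronic energy at B3LYP-D3(BJ)/def2-SVP in the gas phase is 34.7 kcal/mol above the complex of the two partners, with C8-C7 at 1.55 Å (bond order 0.93), C4-O6 at 1.79 Å (0.62).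

That leaves the question of sequence for the two new bonds. Here the calculation finds that along the path C4-O6 lags behind C8-C7.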